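The bonds to be made and broken in `COc1cccc([C:7]2=[C:1](C)[CH2:8]C[CH2:3]2)c1>>COc1cccc([C:7]2=[CH:3]C[CH:8]=[C:1]2C)c1.[H][H]` are three: H8-H3 forms, H8-C8 breaks and C3-H3 breaks. The step drawn here, read from left to right, is a loss of dihydrogen from a five-membered ring (a 1,4-elimination across the ring).

What is the reactant? It is the cyclopentene `COc1cccc([C:7]2=[C:1](C)[CH2:8]C[CH2:3]2)c1`. Its ring runs through C7, C1, C8, an unlabelled methylene carbon and C3, and its one double bond lies between C1 and C7.

What sits at the reacting atoms? C8 and C3 are both methylene carbons, each bearing two hydrogens, and the unlabelled methylene carbon links them. H8 is the hydrogen that leaves C8, and H3 is the one that leaves C3. C8 is bonded to C1, which carries a methyl group. C3 is bonded to C7, which carries a meta-methoxyphenyl group.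

What is new in the product? The ring of `COc1cccc([C:7]2=[CH:3]C[CH:8]=[C:1]2C)c1` is a cyclopentadiene: C8-C1 rises to a double bond, C7-C3 rises to a double bond, and C1-C7 drops to a single bond between them. C8 and C3 now bear one hydrogen each, and H8 and H3 leave as `[H][H]`.

Electronic energies in the gas phase, barriers from the reactant at its lowest located minimum; both levels on geometries from B3LYP-D3(BJ)/def2-SVP. This step's barrier is 65.7 kcal/mol at M06-2X/def2-TZVP and 64.7 kcal/mol at ωB97M-V/def2-TZVP: it moves by -1.0 kcal/mol. In its class, 266 steps computed alike, the same change comes to -1.1 kcal/mol in the median and to between -1.7 kcal/mol and -0.9 kcal/mol in eight of ten: this step lies inside that span. On a next step computed alike the M06-2X/def2-TZVP barrier and the class's median together estimate the barrier that ωB97M-V/def2-TZVP would give, allowance 0.6 kcal/mol: it held in eight of ten or more of these steps. Left as it stands, this step's 65.7 kcal/mol at M06-2X/def2-TZVP lies 1.0 kcal/mol from its barrier at ωB97M-V/def2-TZVP; the sum comes to 64.6 kcal/mol with the median, 0.1 kcal/mol away: within the allowance. None of the 266 steps counted is this step.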